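Let us put the step on the board: `C/[CH:4]=[CH:9]/[CH2:1][SiH2:5]c1ccc(C#N)cc1>>C[C@@H:4]([CH:9]=[CH2:1])[SiH2:5]c1ccc(C#N)cc1`. On the left, Si5 carries two hydrogens and a benzene ring with a cyano group para to the silicon, and it is joined to the methylene carbon C1. C1 is bonded to C9, and C9 is doubly bonded to C4, which bears the methyl group. On the right, Si5 stands on C4, which keeps its methyl group and its hydrogen, and C1 has become the terminal methylene of a vinyl group.

As drawn, from left to right, this step is a 1,3-silyl shift of an allylsilane.

Reading across, Si5-C4 forms and Si5-C1 breaks, while C1-C9 rises to a double bond and C9-C4 drops to a single bond. What is open? How many stages does the path have? How long are the two silicon-carbon bonds at the saddle point, and which of them has changed further? Where do the charges go as silicon moves between the two carbons?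

We begin with the geometry. The optimised saddle point has 2.28 Å for Si5-C4 and 2.33 Å for Si5-C1 at the transition state. Beside these stand Si5-C1 at 1.90 Å at the reactant end of the path and Si5-C4 at 1.91 Å at the product end of the path.

How far has each bond come? We fix our terms here: by bond order is meant the Wiberg bond order in the IAO basis, by charge the IAO charge, at B3LYP-D3(BJ)/def2-SVP. The silicon bridge shows a bond order of 0.29 for Si5-C4 at the transition state and a bond order of 0.27 for Si5-C1, and the three-carbon frame beneath it has a bond order of 1.28 for C1-C9 and a bond order of 1.29 for C9-C4. Si5-C4 has covered 31% of the way to its product bond order, and Si5-C1 has covered 72% of the way to its product bond order. At the transition state, Si5-C4 is less advanced than Si5-C1. The two forming and breaking bonds have made 52% of their change in bond order on average at the transition state, and the calculation adds a synchronicity of 0.61 at the transition state. The transition state is central, and the path runs in one stage.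

Now the charges, each atom beside itself. Silicon carries a charge of 0.78 e on Si5 at the reactant end of the path and then a charge of 0.86 e on Si5 at the transition state. The receiving carbon has a charge of -0.14 e on C4 at the reactant end of the path and then a charge of -0.26 e on C4 at the transition state. The carbon that silicon departs from has a charge of -0.51 e on C1 at the reactant end of the path and then a charge of -0.47 e on C1 at the transition state.

How high is the climb? We agree on the energies: barriers are counted from the minimum at the reactant end of the path; unless something else is named they are given in electronic energy, in the gas phase, at ωB97M-V/def2-TZVP//B3LYP-D3(BJ)/def2-SVP. The calculation gives a barrier of 45.5 kcal/mol in electronic energy above the minimum at the reactant end of the path at ωB97M-V/def2-TZVP//B3LYP-D3(BJ)/def2-SVP in the gas phase.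

Where does the step end? The two ends of the path are separated by a 3.0 kcal/mol reaction energy in electronic energy between the minima at the two ends of the path at ωB97M-V/def2-TZVP//B3LYP-D3(BJ)/def2-SVP in the gas phase.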